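Start with what is drawn. The dipole `C[C:9]#[N+:1][O-:5]` carries a methyl group on C9, with N1 and O5 in a row behind it. The quinone `CC(=O)[C:6]1=[CH:3]C(=O)C=CC1=O` has an acetyl group on C6 and only a hydrogen on C3, and each of these two ring carbons sits next to a ring carbonyl. In the product `CC(=O)[C@:6]12C(=O)C=CC(=O)[C@H:3]1[O:5][N:1]=[C:9]2C` a new five-membered ring is fused to the six-membered one. C9-C6 forms and O5-C3 forms in the same step. C6 ends up with four carbon neighbours.

The forecaster reasoned that a double bond flanked by ring carbonyls and an acetyl group should take up the dipole readily. It thought, however, that the carbon end of the dipole would rather go to C3 and the oxygen end to the substituted C6. The forecaster argued that this orientation should pay twice, electronically and for building a quaternary carbon beside the acetyl group. It therefore expected a climb somewhat above that of an unencumbered addition of this kind. For the energy released, the forecaster reasoned that two new single bonds should be worth a good deal, but that giving up the conjugated quinone would take some of it back.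

A word on bookkeeping: energies are given in electronic energy at ωB97M-V/def2-TZVP//B3LYP-D3(BJ)/def2-SVP in the gas phase, unless something else is named, and a barrier is counted from the separated molecules. On that footing the saddle point stands as a 5.6 kcal/mol barrier in electronic energy above the separated molecules at ωB97M-V/def2-TZVP//B3LYP-D3(BJ)/def2-SVP in the gas phase. On the height of the climb, the blind forecast of 13.0 kcal/mol for the barrier in electronic energy above the separated molecules at ωB97M-V/def2-TZVP//B3LYP-D3(BJ)/def2-SVP in the gas phase was 7.4 kcal/mol too high. The product side comes out with a reaction energy of -40.2 kcal/mol in electronic energy between the separate, relaxed molecules of the two sides at ωB97M-V/def2-TZVP//B3LYP-D3(BJ)/def2-SVP in the gas phase. The blind forecast of -26.0 kcal/mol for the reaction energy in electronic energy between the separate, relaxed molecules of the two sides at ωB97M-V/def2-TZVP//B3LYP-D3(BJ)/def2-SVP in the gas phase was 14.2 kcal/mol too high.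

That first figure is only one way of quoting the same saddle point. With the vibrational ground level counted in, going from electronic energy to electronic energy with zero-point energy at B3LYP-D3(BJ)/def2-SVP in the gas phase moves the barrier, counted from the separated molecules, by 0.9 kcal/mol, which counts as about the same. The enthalpy of activation is the heat content of the transition state minus that of the starting materials, thermal energy included. The calculation has here a 5.8 kcal/mol barrier in enthalpy above the separated molecules at ωB97M-V/def2-TZVP//B3LYP-D3(BJ)/def2-SVP in the gas phase. The free energy is another matter: going from electronic energy to free energy (harmonic, 1 atm) at B3LYP-D3(BJ)/def2-SVP in the gas phase raises the barrier, counted from the separated molecules, by 13.8 kcal/mol. Handling the soft vibrations after Grimme leaves a 19.4 kcal/mol barrier in free energy (low modes after Grimme, 1 atm) above the separated molecules at ωB97M-V/def2-TZVP//B3LYP-D3(BJ)/def2-SVP in the gas phase. With the standard state changed, the same saddle point appears as a 17.5 kcal/mol barrier in free energy (harmonic, 1 M) above the separated molecules at ωB97M-V/def2-TZVP//B3LYP-D3(BJ)/def2-SVP in the gas phase.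

Then the question of where counting begins. The two molecules first settle into a complex, and from there one finds a 14.1 kcal/mol barrier in electronic energy above the complex of the two partners at ωB97M-V/def2-TZVP//B3LYP-D3(BJ)/def2-SVP in the gas phase. The free-energy version from the same starting point is a 16.4 kcal/mol barrier in free energy (harmonic, 1 M) above the complex of the two partners at ωB97M-V/def2-TZVP//B3LYP-D3(BJ)/def2-SVP in the gas phase.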